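`O=[S@@:4]1[CH2:3][CH:8]=[CH:9][C@H:1](c2ccccc2Cl)[O:6]1`

Let us start with what sits on the ring as drawn. C1 carries the ortho-chlorophenyl group and is bonded to O6, and O6 is bonded to S4. S4 bears a second oxygen and is bonded to the methylene carbon C3, and a double bond joins C8 and C9, so the ring has six atoms. We write the step out: `O=[S@@:4]1[CH2:3][CH:8]=[CH:9][C@H:1](c2ccccc2Cl)[O:6]1>>O=[S:4]=[O:6].Clc1ccccc1/[CH:1]=[CH:9]/[CH:8]=[CH2:3]`. As drawn, from left to right, this step is a retro-hetero-Diels-Alder loss of sulfur dioxide from a sultine to a diene.

On the board, C3-S4 breaks and C1-O6 breaks. C8-C9 drops to a single bond, C3-C8 rises to a double bond, C9-C1 rises to a double bond, and O6-S4 rises to a double bond in sulfur dioxide.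

How high should this climb be? From the structures one would expect the chlorophenyl group to ease the loss of C1-O6 as C1 is a benzylic centre. The forecaster judged the carbon-oxygen bond of the ring to be weak. The forecaster reasoned that conjugation of the product diene with the arene would lower the barrier further. For the reaction energy, the forecaster reasoned that two ring bonds would give way to a pi bond in the diene and firmer sulfur-oxygen bonding. It expected the step to be slightly uphill, with conjugation of the diene pulling the energy back down.

Before we quote anything: energies are given in electronic energy at ωB97M-V/def2-TZVP//B3LYP-D3(BJ)/def2-SVP in the gas phase, unless something else is named, and a barrier is counted from the reactant at its lowest located minimum. For the climb to the saddle point, the calculation gives a barrier of 20.0 kcal/mol in electronic energy above the reactant at its lowest located minimum at ωB97M-V/def2-TZVP//B3LYP-D3(BJ)/def2-SVP in the gas phase. The blind forecast of 27.0 kcal/mol for the barrier in electronic energy above the reactant at its lowest located minimum at ωB97M-V/def2-TZVP//B3LYP-D3(BJ)/def2-SVP in the gas phase lies 7.0 kcal/mol over the calculated value.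

Now we walk through the kinds of energy. Zero-point energy is the energy of vibration that a molecule retains even in its lowest state. With that term included, we arrive at a barrier of 18.4 kcal/mol in electronic energy with zero-point energy above the reactant at its lowest located minimum at ωB97M-V/def2-TZVP//B3LYP-D3(BJ)/def2-SVP in the gas phase. Enthalpy comes next, with a barrier of 18.5 kcal/mol in enthalpy above the reactant at its lowest located minimum at ωB97M-V/def2-TZVP//B3LYP-D3(BJ)/def2-SVP in the gas phase. Passing to free energy, we reach a barrier of 17.9 kcal/mol in free energy (harmonic, 1 atm) above the reactant at its lowest located minimum at ωB97M-V/def2-TZVP//B3LYP-D3(BJ)/def2-SVP in the gas phase. With the low modes handled apart, we have a barrier of 18.2 kcal/mol in free energy (low modes after Grimme, 1 atm) above the reactant at its lowest located minimum at ωB97M-V/def2-TZVP//B3LYP-D3(BJ)/def2-SVP in the gas phase. Changing the standard state, we find a barrier of 17.9 kcal/mol in free energy (harmonic, 1 M) above the reactant at its lowest located minimum at ωB97M-V/def2-TZVP//B3LYP-D3(BJ)/def2-SVP in the gas phase. The low-mode treatment then gives a barrier of 18.2 kcal/mol in free energy (low modes after Grimme, 1 M) above the reactant at its lowest located minimum at ωB97M-V/def2-TZVP//B3LYP-D3(BJ)/def2-SVP in the gas phase.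

Now we hold the geometries still and change the method. Keeping the structures of the saddle point and of the minima on both sides as B3LYP-D3(BJ)/def2-SVP gave them, the barrier in electronic energy above the reactant at its lowest located minimum in the gas phase is 16.7 kcal/mol at B3LYP-D3(BJ)/def2-SVP, 22.4 kcal/mol at M06-2X/6-311+G(d,p), 20.3 kcal/mol at M06-2X/def2-TZVP and 20.0 kcal/mol at ωB97M-V/def2-TZVP. In electronic energy in the gas phase, the change from B3LYP-D3(BJ)/def2-SVP to M06-2X/6-311+G(d,p)//B3LYP-D3(BJ)/def2-SVP raises the barrier, counted from the reactant at its lowest located minimum, by 5.7 kcal/mol. Likewise, in electronic energy in the gas phase, the change from B3LYP-D3(BJ)/def2-SVP to M06-2X/def2-TZVP//B3LYP-D3(BJ)/def2-SVP raises the barrier, counted from the reactant at its lowest located minimum, by 3.6 kcal/mol.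

Last we switch on a continuum medium. Going from the gas phase to a conductor-like polarizable continuum model of acetonitrile at B3LYP-D3(BJ)/def2-SVP, in electronic energy, moves the barrier, counted from the reactant at its lowest located minimum, by 0.7 kcal/mol, which counts as about the same. A second model of that medium comes next, and going from the gas phase to the SMD (solvation model based on density) continuum model of acetonitrile at B3LYP-D3(BJ)/def2-SVP, in electronic energy, moves the barrier, counted from the reactant at its lowest located minimum, by 0.5 kcal/mol, which counts as about the same. We turn to the other medium. Going from the gas phase to a conductor-like polarizable continuum model of toluene at B3LYP-D3(BJ)/def2-SVP, in electronic energy, moves the barrier, counted from the reactant at its lowest located minimum, by 0.4 kcal/mol, which counts as about the same. Its second model closes the round, and going from the gas phase to the SMD (solvation model based on density) continuum model of toluene at B3LYP-D3(BJ)/def2-SVP, in electronic energy, moves the barrier, counted from the reactant at its lowest located minimum, by 0.3 kcal/mol, which counts as about the same.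

Where does the step lead? The path ends at a reaction energy of 2.8 kcal/mol in electronic energy between the minima at the two ends of the path at ωB97M-V/def2-TZVP//B3LYP-D3(BJ)/def2-SVP in the gas phase. The geometry's method has a reaction energy of 4.7 kcal/mol in electronic energy between the minima at the two ends of the path at B3LYP-D3(BJ)/def2-SVP in the gas phase. We also find a reaction energy of 6.2 kcal/mol in electronic energy between the separate, relaxed molecules of the two sides at ωB97M-V/def2-TZVP//B3LYP-D3(BJ)/def2-SVP in the gas phase. The blind forecast of 4.0 kcal/mol for the reaction energy in electronic energy between the separate, relaxed molecules of the two sides at ωB97M-V/def2-TZVP//B3LYP-D3(BJ)/def2-SVP in the gas phase lies 2.2 kcal/mol under the calculated value.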